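`C[c:4]1[n:5][n:9](-c2cccc([N+](=O)[O-])c2)[c:7](=O)[o:1]1>>C[C:4]#[N+:5][N-:9]c1cccc([N+](=O)[O-])c1.O=[C:7]=[O:1]`

`C[Si](C)(C)C[n:9]1[n:5][c:4](C)[o:1][c:7]1=O>>C[Si](C)(C)C[N-:9][N+:5]#[C:4]C.O=[C:7]=[O:1]`

Each of the two reactions drawn here, read from left to right, is a loss of carbon dioxide from a 1,3,4-oxadiazol-2(3H)-one to a nitrile imine.

Notes to self: the one change is the group on N9. In the 3-nitrophenyl member, N9 carries a benzene ring, with a nitro group meta to the ring carbon bonded to N9. In the (trimethylsilyl)methyl member, N9 carries a methylene carbon, and that carbon carries a silicon with three methyl groups. The rest of the two drawings is identical.

Each reactant is a five-membered ring of one oxygen, two nitrogens and two carbons. Reading round from O1: C4, which carries a methyl group; then N5, N9 and C7, which carries the carbonyl oxygen outside the ring; then back to O1.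

The labels and the drawn bond changes are the same for both members. Two ring bonds break: C4-O1 and N9-C7. No new connection between atoms is drawn. C4-N5 rises to a triple bond, and C7-O1 rises to a double bond. The changed group therefore sits directly on a reacting atom: N9 loses its bond to C7 and keeps its substituent.

The ring comes apart into two products. One is carbon dioxide, built from C7, O1 and the carbonyl oxygen. The other is the open-chain nitrile imine, with the methyl group on C4, a positive formal charge on N5, and a negative formal charge on N9, which still bears the member's group.

A barrier means, for both members, the height above the reactant at its lowest located minimum; a gap is called only where it is larger than 1.0 kcal/mol; both kinds of energy are computed on one set of geometries, optimised at B3LYP-D3(BJ)/def2-SVP, with the harmonic frequencies from there; every barrier below is computed at B3LYP-D3(BJ)/def2-SVP in the gas phase; the free energies are for 298.15 K, each molecule taken as an ideal gas at 1 atm.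

In electronic energy the calculation gives 53.0 kcal/mol for the 3-nitrophenyl member and 55.0 kcal/mol for the (trimethylsilyl)methyl member; between the two lies a gap of 2.0 kcal/mol, the 3-nitrophenyl member being the lower.

The 3-nitrophenyl member comes to a barrier of 47.3 kcal/mol in free energy, the (trimethylsilyl)methyl member to one of 50.6 kcal/mol: the 3-nitrophenyl member has the lower barrier, by 3.3 kcal/mol.

The barriers move by -5.7 kcal/mol for the 3-nitrophenyl member and by -4.4 kcal/mol for the (trimethylsilyl)methyl member between electronic energy and free energy; taken as the (trimethylsilyl)methyl member's barrier less the 3-nitrophenyl member's, the gap is +2.0 kcal/mol in electronic energy and +3.3 kcal/mol in free energy, a move of 1.3 kcal/mol.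

Among 86 counted pairs that 41 reactions of the class form, a barrier's move has a median size of 5.6 kcal/mol, a gap's move one of 0.5 kcal/mol, and eight of ten gaps move by no more than 1.2 kcal/mol; 29 of the pairs have a gap that is called in electronic energy: in free energy the order is kept in 28 of these, turned round in none and too close to call in 1; this pair is among those counted.

As for a further pair of this class, the gap in electronic energy stands for the gap in free energy, give or take 1.2 kcal/mol in eight cases of ten; the barriers themselves move at least twice as far: 5.6 kcal/mol in the median against 0.5 kcal/mol; how true the harmonic treatment is lies outside these numbers.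

This pair's gap moves by 1.3 kcal/mol, beyond the allowance of 1.2 kcal/mol; and the order stands: the lower barrier is the 3-nitrophenyl member's in electronic energy and in free energy.

How often such an estimate holds was counted on some computed cases of the class; for further cases it may hold less often.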